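The forecaster could see the drawn structures, the list of bonds that change, and the kind of energy that was asked for; it could see no geometry, no energy and no bond order. The reactant is `C[C@@H](C=O)CN`, and it splits into `C/C=C/N` and `C=O`. With labels the step reads `C[C@@H:5]([CH:2]=O)[CH2:8]N>>C/[CH:5]=[CH:8]/N.O=[CH2:2]`. H8 leaves C8 and goes to the aldehyde carbon C2. The bond C5-C2 breaks, and C5-C8 rises to a double bond. The amino group stands on C8 and a methyl group on C5. The reacting atoms C2, C5, C8 and H8 form a ring of four atoms at the transition state.

The forecaster reasoned that a ring of four atoms offers none of the relief of a wider ring. It thought that the hydrogen would have to cross a tight geometry to a carbon that is already trigonal. The forecaster judged four-centre hydrogen shifts with cleavage of a carbon-carbon bond to be intrinsically costly. It pictured the hydrogen moving as a hydride toward the carbonyl carbon, with positive charge expected to develop on C8. The lone pair of the amino group was expected to feed that charge, and the methyl group was expected to help the developing double bond mildly. The forecaster concluded that these effects would trim the barrier and that the barrier would stay high. It reasoned that the step should cost energy overall, so the transition state should lie roughly midway. The forecaster expected the carbon-carbon bond to be stretched a long way at that point, and it expected the hydrogen to be shared between its two carbons.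

The geometry comes before any energy. In the reactant the optimised structure has a C8-H8 distance of 1.11 Å at the reactant end of the path and a C5-C2 distance of 1.51 Å. At the saddle point the hydrogen stands at a C8-H8 distance of 1.79 Å at the transition state. On this length, the forecast of 1.45 Å for C8-H8 came out 0.34 Å too short. Toward its new partner the hydrogen shows a C2-H8 distance of 1.25 Å, against a C2-H8 distance of 1.12 Å at the product end of the path. The bond between the two fragments has a C5-C2 distance of 1.64 Å at the transition state. The forecast of 2.15 Å for C5-C2 came out 0.51 Å too long.

How far each bond has come is a question of bond orders; by bond order is meant the Wiberg bond order in the IAO basis, by charge the IAO charge, at B3LYP-D3(BJ)/def2-SVP. The calculation finds that C8-H8 stands at 80% of its change in bond order at the transition state and that C2-H8 stands at 73% of its change in bond order. For the carbon-carbon bond, C5-C2 stands at 21% of its change in bond order. As to the sequence, along the path C8-H8 changes before C5-C2, and along the path the bonds change in one stage. The saddle point carries a single imaginary frequency of 807i cm-1, and C8-H8 makes up 77% of the stretching of the three forming and breaking bonds in the imaginary mode. Over the whole set, on average the three forming and breaking bonds stand at 58% of their change in bond order at the transition state. Concerning the place of the saddle point on the path, the blind forecast that the transition state would be central holds: the transition state is central.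

The energies remain. Throughout, energies are given in electronic energy at ωB97M-V/def2-TZVP//B3LYP-D3(BJ)/def2-SVP in the gas phase, unless something else is named, and a barrier is counted from the minimum at the reactant end of the path. Between the two ends the computed path has a 24.0 kcal/mol reaction energy in electronic energy between the minima at the two ends of the path at ωB97M-V/def2-TZVP//B3LYP-D3(BJ)/def2-SVP in the gas phase. Two other functionals were applied to the same geometries, and one of them yields a barrier in electronic energy above the minimum at the reactant end of the path at B3LYP-D3(BJ)/def2-SVP in the gas phase that comes to 58.1 kcal/mol. The other yields a barrier in electronic energy above the minimum at the reactant end of the path at M06-2X/def2-TZVP//B3LYP-D3(BJ)/def2-SVP in the gas phase that comes to 62.6 kcal/mol. The reference treatment arrives at a barrier in electronic energy above the minimum at the reactant end of the path at ωB97M-V/def2-TZVP//B3LYP-D3(BJ)/def2-SVP in the gas phase that comes to 62.9 kcal/mol. Against this value, the blind forecast of 72.0 kcal/mol for the barrier in electronic energy above the minimum at the reactant end of the path at ωB97M-V/def2-TZVP//B3LYP-D3(BJ)/def2-SVP in the gas phase came out 9.1 kcal/mol too high.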